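`Br[C:7]([CH:6]=[CH2:1])=[CH2:3].[CH2:9]=[O:4]`

Two new bonds have to be made in either direction, and they differ in which ends meet. On path 1 the bonds C1-C9 and C3-O4 form; on path 2 the bonds C3-C9 and C1-O4 form. The starting structures are the same for both: the diene `Br[C:7]([CH:6]=[CH2:1])=[CH2:3]` and the carbonyl compound `[CH2:9]=[O:4]`. In the diene, C7 bears the bromine atom and is joined to the methylene end C3 and to C6, and C6 carries the other methylene end, C1. C3 is thus the terminus next to the brominated carbon, and C1 is the terminus one atom further from it. In both directions C1-C6 drops to a single bond, as does the bond between C3 and C7, and C9-O4 drops to a single bond. The bond between C6 and C7 rises to a double bond. Each product is a six-membered ring holding one oxygen atom and one double bond. Path 1 reads `Br[C:7]([CH:6]=[CH2:1])=[CH2:3].[CH2:9]=[O:4]>>Br[C:7]1=[CH:6][CH2:1][CH2:9][O:4][CH2:3]1` and gives `BrC1=CCCOC1`, where the oxygen is attached to the carbon next to the brominated one. Path 2 reads `Br[C:7]([CH:6]=[CH2:1])=[CH2:3].[CH2:9]=[O:4]>>Br[C:7]1=[CH:6][CH2:1][O:4][CH2:9][CH2:3]1` and gives `BrC1=CCOCC1`, where the carbonyl carbon takes that place.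

Three things are open. How close have the partners come at each transition state? How far has each new bond come there? How high is each barrier?

The geometry comes before the energies. The optimised saddle point shows C1-C9 at 2.04 Å and C3-O4 at 2.05 Å at the transition state of path 1. For the rival direction the optimised structure has C3-C9 at 2.01 Å and C1-O4 at 2.10 Å at the transition state of path 2. Distances to carbon and to oxygen are different yardsticks, and bond orders give a common scale; by bond order is meant the Wiberg bond order in the IAO basis, at B3LYP-D3(BJ)/def2-SVP. On that scale C1-C9 stands at 47% of its change in bond order at the transition state of path 1, and C3-O4 stands at 35% of its change in bond order. As to its place along the reaction coordinate, the transition state of path 1 is central. Turning to the other orientation, C3-C9 stands at 48% of its change in bond order at the transition state of path 2, and C1-O4 stands at 32% of its change in bond order. Which of these two bonds has come further? In the calculation, at the transition state of path 2, C1-O4 is less advanced than C3-C9. For this saddle point as a whole, the transition state of path 2 is early.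

Now the energies, with a convention stated once: energies are given in electronic energy at ωB97M-V/def2-TZVP//B3LYP-D3(BJ)/def2-SVP in the gas phase, unless something else is named, and a barrier is counted from the separated molecules. Do the two products differ in energy? According to the calculation, the reaction energy in electronic energy between the separate, relaxed molecules of the two sides at ωB97M-V/def2-TZVP//B3LYP-D3(BJ)/def2-SVP in the gas phase on path 1, -32.8 kcal/mol, and that on path 2, -33.1 kcal/mol, are about the same. The remaining question is the height of the two saddle points above the common starting point. The computed result is that from path 1 to path 2 the barrier in electronic energy above the separated molecules at ωB97M-V/def2-TZVP//B3LYP-D3(BJ)/def2-SVP in the gas phase goes down by 2.0 kcal/mol, from 23.7 kcal/mol to 21.7 kcal/mol. As the verdict on the fork, path 2 is favoured over path 1, of the paths computed. How does the comparison look at the level of the geometries themselves? There the barrier in electronic energy above the separated molecules at B3LYP-D3(BJ)/def2-SVP in the gas phase on path 1, 18.4 kcal/mol, is higher than that on path 2, 16.4 kcal/mol.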